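Notes to self on this one. The forecaster had the structures, the bonds that change, the level and the medium, and it had no number of the calculation. So start where it started, with the drawing: `C1[C@H](C)[C@@H](C(C[C@@H](C1)[C:4](C(O)=O)=[CH2:3])=O)CCC(C)=O.[N:5](C)(C)[CH2:7]>>[N:5](C)([CH2:7][CH2:3][C:4]([C@@H]1CC[C@H](C)[C@H](CCC(=O)C)C(=O)C1)C(O)=O)C`.

What happens here is an attack of a carbon radical at the methylene end of an alkene that bears a carbonyl group.

Reading the labels: C7 is the methylene carbon of the radical, bonded to N5, and N5 carries two methyl groups. C3 is the methylene end of the alkene. C4 carries the carboxylic acid group and a ring carbon. C3-C7 forms, C3-C4 becomes a single bond, and the product as drawn has its radical centre on C4.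

Now the forecaster's line of thought. The forecaster reasoned that the lone pair on N5 would make the radical at C7 strongly nucleophilic. The forecaster argued that the carboxylic acid would make the alkene electron-poor. Polar charge transfer into the alkene should then bring the barrier well below that of a simple alkyl radical adding to a neutral alkene. The forecaster expected a strongly exothermic step. That should mean an early transition state with a long forming bond.

The barrier needed one more thought. The forecaster pictured the two partners held together by weak contacts with the carbonyl groups and the acidic hydrogen. Part of that binding should be lost at the addition geometry. That loss would come on top of the small intrinsic barrier expected from the separated partners.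

On to the energies: gas-phase electronic energy is meant, measured from the two partners' complex.

Both energies and geometries rest on a neural network potential, OrbMol v2.

For the whole step the computation gives a reaction energy of -22.6 kcal/mol between the minima at either end. The addition itself has a 1.1 kcal/mol barrier. The blind forecast of 7.0 kcal/mol for the barrier was 5.9 kcal/mol too high. One arrangement and conformer of the partners was followed, and a lower one is not ruled out.

Next, geometry, beginning with the alkene bond. The three structures give C3-C4 measuring 1.33 Å in the path's first minimum, C3-C4 measuring 1.35 Å in the transition structure and C3-C4 measuring 1.48 Å at the end of the path. The bond to nitrogen runs N5-C7 measuring 1.37 Å at the path's reactant end, N5-C7 measuring 1.36 Å in the transition state and N5-C7 measuring 1.44 Å in the path's last minimum.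

Last, the new bond. The product has C3-C7 measuring 1.55 Å at the end of the path. The optimised saddle point shows C3-C7 of length 2.46 Å at the transition state. The guess of 2.32 Å for C3-C7 turned out 0.14 Å too short. The potential aims to copy ωB97M-V/def2-TZVPD.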